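Exam question: for the step `FC(F)(F)O[C@H:3]1[CH:9]=[CH:4][O:8]1>>FC(F)(F)O/[CH:3]=[CH:9]/[CH:4]=[O:8]`, how high is the barrier, what is the reaction energy, and how far do these numbers differ from level to level?

O8-C3 has to break. O8-C4 rises to a double bond, C9-C3 rises to a double bond, and C4-C9 drops to a single bond. The reactant `FC(F)(F)O[C@H:3]1[CH:9]=[CH:4][O:8]1` holds a four-membered ring of C3, C9, C4 and O8, and the trifluoromethoxy group stands on C3. The product `[O:8]=[CH:4]/[CH:9]=[CH:3]/OC(F)(F)F` is an open chain of the same four atoms, and the trifluoromethoxy group is still on C3. As drawn, from left to right, this step is a four-electron ring opening of a 2H-oxete.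

The saddle point of this step and the minima on both sides were optimised at B3LYP-D3(BJ)/def2-SVP, the geometry's own level, and every other level named here is a single point on those geometries. How high does the saddle point stand above the reactant? What reaction energy separates the two sides? Energies are given in electronic energy at B3LYP-D3(BJ)/def2-SVP in the gas phase, unless something else is named, and a barrier is counted from the reactant at its lowest located minimum.

On the optimised structures, the calculation gives the step a barrier of 16.5 kcal/mol in electronic energy above the reactant at its lowest located minimum at B3LYP-D3(BJ)/def2-SVP in the gas phase. Between the two sides lies a -28.1 kcal/mol reaction energy in electronic energy between the separate, relaxed molecules of the two sides at B3LYP-D3(BJ)/def2-SVP in the gas phase.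

Now the other levels, pair by pair: two of them share one basis set, and the other two share another. On the first pair's first member, the step has a barrier of 14.7 kcal/mol in electronic energy above the reactant at its lowest located minimum at B3LYP-D3(BJ)/def2-TZVP//B3LYP-D3(BJ)/def2-SVP in the gas phase. Set against B3LYP-D3(BJ)/def2-SVP, B3LYP-D3(BJ)/def2-TZVP//B3LYP-D3(BJ)/def2-SVP lowers the barrier, counted from the reactant at its lowest located minimum, by 1.8 kcal/mol, both in electronic energy in the gas phase. Reactant and product are separated by a -29.1 kcal/mol reaction energy in electronic energy between the separate, relaxed molecules of the two sides at B3LYP-D3(BJ)/def2-TZVP//B3LYP-D3(BJ)/def2-SVP in the gas phase.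

The partner in this pair comes next. What does the saddle point come to there? The step has a barrier of 19.5 kcal/mol in electronic energy above the reactant at its lowest located minimum at ωB97M-V/def2-TZVP//B3LYP-D3(BJ)/def2-SVP in the gas phase. Set against B3LYP-D3(BJ)/def2-SVP, ωB97M-V/def2-TZVP//B3LYP-D3(BJ)/def2-SVP raises the barrier, counted from the reactant at its lowest located minimum, by 3.0 kcal/mol, both in electronic energy in the gas phase. Between the two sides stands a -23.3 kcal/mol reaction energy in electronic energy between the separate, relaxed molecules of the two sides at ωB97M-V/def2-TZVP//B3LYP-D3(BJ)/def2-SVP in the gas phase.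

On the second pair's first member, the step has a barrier of 22.4 kcal/mol in electronic energy above the reactant at its lowest located minimum at M06-2X/6-311+G(d,p)//B3LYP-D3(BJ)/def2-SVP in the gas phase. Set against B3LYP-D3(BJ)/def2-SVP, M06-2X/6-311+G(d,p)//B3LYP-D3(BJ)/def2-SVP raises the barrier, counted from the reactant at its lowest located minimum, by 6.0 kcal/mol, both in electronic energy in the gas phase. Reactant and product are separated by a -22.9 kcal/mol reaction energy in electronic energy between the separate, relaxed molecules of the two sides at M06-2X/6-311+G(d,p)//B3LYP-D3(BJ)/def2-SVP in the gas phase.

For the saddle point, the second member of this pair arrives at a barrier of 19.3 kcal/mol in electronic energy above the reactant at its lowest located minimum at ωB97X-D/6-311+G(d,p)//B3LYP-D3(BJ)/def2-SVP in the gas phase. Set against B3LYP-D3(BJ)/def2-SVP, ωB97X-D/6-311+G(d,p)//B3LYP-D3(BJ)/def2-SVP raises the barrier, counted from the reactant at its lowest located minimum, by 2.9 kcal/mol, both in electronic energy in the gas phase. The two sides, finally, are separated by a -25.1 kcal/mol reaction energy in electronic energy between the separate, relaxed molecules of the two sides at ωB97X-D/6-311+G(d,p)//B3LYP-D3(BJ)/def2-SVP in the gas phase.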